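The two reactants are `O=[C:2]=[CH:3]F` and `C[C:1]1=[CH:8]C1`. In the first, C2 carries the carbonyl oxygen and is doubly bonded to C3, which bears a fluorine and a hydrogen. In the second, C1 and C8 share the double bond of a three-membered ring; C1 carries a methyl group and C8 a hydrogen. The product `C[C@:1]12C[C@H:8]1[C@H:3](F)[C:2]2=O` contains a four-membered ketone ring fused to the cyclopropane. C3-C8 forms and C2-C1 forms, while C3-C2 drops to a single bond and C1-C8 drops to a single bond.

The forecaster reasoned that the fluorine should make the first reactant a keener electrophile, which should ease the addition. It reasoned that turning the ring's double bond into a single bond would release energy stored in the small ring. The barrier should therefore lie toward the bottom of the range for additions of this type. The forecaster expected a large release of energy, since two pi bonds would be exchanged for two sigma bonds. It thought that the new four-membered ring would take some of that energy back.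

A convention is needed before any energy is quoted: the level is ωB97M-V/def2-TZVP//B3LYP-D3(BJ)/def2-SVP in the gas phase and the energies are given in electronic energy, unless something else is named; a barrier is counted from the separated molecules. Under it the saddle point has a 9.1 kcal/mol barrier in electronic energy above the separated molecules at ωB97M-V/def2-TZVP//B3LYP-D3(BJ)/def2-SVP in the gas phase. The blind forecast of 12.0 kcal/mol for the barrier in electronic energy above the separated molecules at ωB97M-V/def2-TZVP//B3LYP-D3(BJ)/def2-SVP in the gas phase was 2.9 kcal/mol too high. For the whole step the calculation gives a -66.4 kcal/mol reaction energy in electronic energy between the separate, relaxed molecules of the two sides at ωB97M-V/def2-TZVP//B3LYP-D3(BJ)/def2-SVP in the gas phase. On the energy of reaction, the blind forecast of -50.0 kcal/mol for the reaction energy in electronic energy between the separate, relaxed molecules of the two sides at ωB97M-V/def2-TZVP//B3LYP-D3(BJ)/def2-SVP in the gas phase was 16.4 kcal/mol too high.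

That barrier is one of several numbers that describe the same saddle point. The starting point of the count comes first. The two partners form a complex on their way to the saddle point, and counting from it yields a 12.7 kcal/mol barrier in electronic energy above the complex of the two partners at ωB97M-V/def2-TZVP//B3LYP-D3(BJ)/def2-SVP in the gas phase. At the level of the geometry itself, counted from the complex of the two partners the barrier in electronic energy at B3LYP-D3(BJ)/def2-SVP in the gas phase is 6.6 kcal/mol higher than counted from the separated molecules. One caution: in a basis of this size each partner borrows the other's basis functions once the two are close, which lowers the complex and the transition state by a few kcal/mol against the separated molecules (basis-set superposition).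

Next is the level of theory, with all geometries kept fixed: the barrier in electronic energy above the separated molecules in the gas phase, always with the saddle point and the minima on both sides as optimised at B3LYP-D3(BJ)/def2-SVP, comes to 2.9 kcal/mol at B3LYP-D3(BJ)/def2-SVP, 6.8 kcal/mol at B3LYP-D3(BJ)/def2-TZVP, 0.3 kcal/mol at PBE0-D3(BJ)/def2-SVP and 9.1 kcal/mol at ωB97M-V/def2-TZVP. Against the geometry's own level, going from B3LYP-D3(BJ)/def2-SVP to B3LYP-D3(BJ)/def2-TZVP//B3LYP-D3(BJ)/def2-SVP, in electronic energy in the gas phase, raises the barrier, counted from the separated molecules, by 3.9 kcal/mol. With the other functional, going from B3LYP-D3(BJ)/def2-SVP to PBE0-D3(BJ)/def2-SVP//B3LYP-D3(BJ)/def2-SVP, in electronic energy in the gas phase, lowers the barrier, counted from the separated molecules, by 2.7 kcal/mol.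

The medium comes last, treated by continuum models. For acetonitrile, going from the gas phase to a conductor-like polarizable continuum model of acetonitrile at B3LYP-D3(BJ)/def2-SVP, in electronic energy, lowers the barrier, counted from the separated molecules, by 2.3 kcal/mol, and going from the gas phase to the SMD (solvation model based on density) continuum model of acetonitrile at B3LYP-D3(BJ)/def2-SVP, in electronic energy, lowers the barrier, counted from the separated molecules, by 1.8 kcal/mol. For toluene, going from the gas phase to a conductor-like polarizable continuum model of toluene at B3LYP-D3(BJ)/def2-SVP, in electronic energy, lowers the barrier, counted from the separated molecules, by 1.2 kcal/mol. In the second model of toluene, going from the gas phase to the SMD (solvation model based on density) continuum model of toluene at B3LYP-D3(BJ)/def2-SVP, in electronic energy, moves the barrier, counted from the separated molecules, by 0.5 kcal/mol, which counts as about the same.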